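The reaction drawn as `CS/[CH:8]=[CH:2]/[CH:4]=[CH2:7].FC(F)[CH:3]=[O:5]>>CS[C@@H:8]1[CH:2]=[CH:4][CH2:7][C@H:3](C(F)F)[O:5]1` joins the diene `[CH2:7]=[CH:4]/[CH:2]=[CH:8]/SC` to the aldehyde `[O:5]=[CH:3]C(F)F`. The methylthio group stands on C8, one end of the diene, and the other end, C7, is a methylene carbon. The aldehyde carbon C3 bears a difluoromethyl group, and O5 is the carbonyl oxygen. Two bonds form, C7-C3 and C8-O5, and a ring of six atoms closes to give `CS[C@@H:8]1[CH:2]=[CH:4][CH2:7][C@H:3](C(F)F)[O:5]1`. In that ring C3-O5 drops to a single bond, C4-C2 rises to a double bond, and C2-C8 and C7-C4 drop to single bonds. The second member of the pair keeps the same diene and takes the aldehyde `[O:5]=[CH:3]c1ccccc1Cl`, with a 2-chlorophenyl group on C3. The one change stands directly on C3, an atom that gains a bond, and next to O5, which gains the other.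

The forecaster reasoned that the methylthio group would push electron density into the diene. The forecaster thought the reaction should run with normal electron demand and should become easier the more electron-poor C3 was. The difluoromethyl group was expected to drain density from C3 and to lower the energy of the accepting orbital of the carbonyl. The 2-chlorophenyl ring was expected to withdraw only mildly and to stabilise the aldehyde by conjugation, which would be given up on the way to the transition state. The ortho chlorine was expected to twist the ring and to weaken whatever assistance the aryl group could give. The forecaster concluded that the difluoromethyl member should have the lower barrier and guessed a figure for the gap.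

The setting, unless another is named: electronic energy, ωB97M-V/def2-TZVP//B3LYP-D3(BJ)/def2-SVP, the gas phase, with a barrier measured from the separated molecules. On the order of the two members, the blind forecast that the difluoromethyl member would have the lower barrier holds: the barrier in electronic energy above the separated molecules at ωB97M-V/def2-TZVP//B3LYP-D3(BJ)/def2-SVP in the gas phase for the difluoromethyl member, 13.2 kcal/mol, is lower than that for the 2-chlorophenyl member, 17.4 kcal/mol. The blind forecast of 4.0 kcal/mol for the gap by which the difluoromethyl member would lie below the other, both barriers taken in electronic energy above the separated molecules at ωB97M-V/def2-TZVP//B3LYP-D3(BJ)/def2-SVP in the gas phase, came out 0.2 kcal/mol too small, which counts as a hit. In the calculation, the barrier in electronic energy above the separated molecules at ωB97M-V/def2-TZVP//B3LYP-D3(BJ)/def2-SVP in the gas phase of the difluoromethyl member lies 4.2 kcal/mol below that of the 2-chlorophenyl member.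

Turn now to the two transition states. Each is endo, with the reacting atoms in a ring of six. Start at C3, the carbon that carries the change, with C7-C3. C7-C3 at the transition state of the 2-chlorophenyl member, 1.93 Å, and that bond at the transition state of the difluoromethyl member, 1.93 Å, are about the same. The other new bond closes at O5. C8-O5 at the transition state of the 2-chlorophenyl member, 2.16 Å, is shorter than that bond at the transition state of the difluoromethyl member, 2.30 Å.

The bond orders are of Wiberg's kind, in the IAO basis, at B3LYP-D3(BJ)/def2-SVP. At the transition state of the difluoromethyl member, C7-C3 is further along than C8-O5, and at the transition state of the 2-chlorophenyl member, C7-C3 is further along than C8-O5. On average the two forming bonds stand at 36% of their change in bond order at the transition state of the difluoromethyl member, and the transition state of the difluoromethyl member is early. On average the two forming bonds stand at 41% of their change in bond order at the transition state of the 2-chlorophenyl member, and the transition state of the 2-chlorophenyl member is central. As for how evenly the two bonds change, the synchronicity at the transition state of the 2-chlorophenyl member, 0.69, is larger than that at the transition state of the difluoromethyl member, 0.56. Where the step ends, the reaction energy in electronic energy between the separate, relaxed molecules of the two sides at ωB97M-V/def2-TZVP//B3LYP-D3(BJ)/def2-SVP in the gas phase for the difluoromethyl member, -34.3 kcal/mol, is lower than that for the 2-chlorophenyl member, -26.9 kcal/mol. The barrier in electronic energy above the separated molecules at B3LYP-D3(BJ)/def2-SVP in the gas phase for the 2-chlorophenyl member, 12.7 kcal/mol, is higher than that for the difluoromethyl member, 7.0 kcal/mol.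

Which distance at the transition state goes with the barrier in this pair?

In this pair the lower barrier in electronic energy above the separated molecules at ωB97M-V/def2-TZVP//B3LYP-D3(BJ)/def2-SVP in the gas phase goes with the longer C8-O5 distance at the transition state.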